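Notes to self on one hydrogen-loss step, starting from the drawing of `O=C[C@@H:3]1C[N:9]1[CH3:8]`. The ring is a three-membered ring of two carbons and N9. C3 is a ring carbon that carries H3 and the aldehyde group. N9 sits next to C3 in the ring and carries a methyl group, whose carbon is C8 and one of whose hydrogens is H8. H3 and H8 thus stand on two carbons that are both bonded to the same nitrogen.

The whole change as drawn is `O=C[C@@H:3]1C[N:9]1[CH3:8]>>[O-]C=[C:3]1C[N+:9]1=[CH2:8].[H][H]`. C3-H3 breaks and C8-H8 breaks, and H8-H3 forms, which gives `[H][H]` as a separate molecule. What remains is `[CH2:8]=[N+:9]1C[C:3]1=C[O-]`, with a formal positive charge on N9 and a formal negative charge on the oxygen. In the drawing C8-N9 rises to a double bond, and C3 is now doubly bonded to the former aldehyde carbon, whose bond to the oxygen drops to a single bond. The small ring itself stays closed.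

The saddle point and the minima on both sides were optimised at B3LYP-D3(BJ)/def2-SVP in the gas phase; each other level named below is a single point on those structures. Convention for my energies: unless something else is named, an energy here is an electronic energy at B3LYP-D3(BJ)/def2-SVP in the gas phase, and a barrier is counted from the minimum at the reactant end of the path.

Questions to keep open while reading on. How high is the climb for pulling two hydrogens off two carbons in the same step? What does the number do when the dispersion term is left out of the level? What does it do when both the functional and the basis set are exchanged?

Shifts come before the absolute values. For the level that shares the basis set with the geometry's own level, set against B3LYP-D3(BJ)/def2-SVP, B3LYP/def2-SVP//B3LYP-D3(BJ)/def2-SVP raises the barrier, counted from the minimum at the reactant end of the path, by 1.7 kcal/mol, both in electronic energy in the gas phase. For the remaining level, set against B3LYP-D3(BJ)/def2-SVP, ωB97M-V/def2-TZVP//B3LYP-D3(BJ)/def2-SVP raises the barrier, counted from the minimum at the reactant end of the path, by 9.6 kcal/mol, both in electronic energy in the gas phase.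

Now the barriers themselves, in the same order of levels. In the calculation, with the saddle point and the minima on both sides kept as optimised at B3LYP-D3(BJ)/def2-SVP, the barrier in electronic energy above the minimum at the reactant end of the path in the gas phase comes to 77.1 kcal/mol at B3LYP-D3(BJ)/def2-SVP, 78.8 kcal/mol at B3LYP/def2-SVP and 86.7 kcal/mol at ωB97M-V/def2-TZVP.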